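Which bonds have to be made and broken in `O=[C:5]=[CH:1]Cl.CCOC[CH:3]=[O:4]>>CCOC[C@@H:3]1[C@@H:1](Cl)[C:5](=O)[O:4]1`, and how high is the barrier of this step?

As drawn, from left to right, this step is a [2+2] cycloaddition of a ketene with a carbonyl compound to a beta-lactone.

C1-C3 forms, joining the ketene carbon that bears the chlorine to the aldehyde carbon. C5-O4 forms as well, joining the central ketene carbon to the aldehyde oxygen. No bond breaks outright. C1-C5 drops to a single bond, and C3-O4 drops to a single bond.

The ketene is chloroketene, `O=[C:5]=[CH:1]Cl`. Its central carbon C5 has a double bond to C1, a double bond to an unlabelled oxygen, and no hydrogen. C1 carries one hydrogen and the chlorine. The carbonyl partner is ethoxyacetaldehyde, `CCOC[CH:3]=[O:4]`, an aldehyde in which C3 has a double bond to O4 and carries one hydrogen and a methylene group. That methylene group leads through an ether oxygen to an ethyl group, and none of these atoms beyond C3 carries a label. Neither reactant has a stereocentre.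

The product is `CCOC[C@H:3]1[O:4][C:5](=O)[C@@H:1]1Cl`. What is new in it is a four-membered ring of C1, C3, O4 and C5. C5 now bears the ring oxygen O4 and its unlabelled carbonyl oxygen, C1 bears its hydrogen and the chlorine, and C3 bears its hydrogen and the ethoxymethyl group. C1 and C3 are stereocentres, each drawn with a defined configuration.

Counted from the separated molecules; in this class two molecules meet at the saddle point; all at B3LYP-D3(BJ)/def2-SVP in the gas phase, the geometries and harmonic frequencies too. Vibrations keep half a quantum each even at absolute zero: the zero-point energy; its change on the way to the saddle point goes into the barrier. 12.2 kcal/mol in electronic energy, 14.4 kcal/mol with zero-point energy: a correction of +2.2 kcal/mol. Four in five of 380 counted reactions of the class show a correction from +1.2 kcal/mol to +1.9 kcal/mol, median +1.6 kcal/mol. Among these reactions a correction of +1.6 kcal/mol brought the electronic barrier to the one with zero-point energy, within a margin of 0.4 kcal/mol, in at least four cases in five. Here: 13.8 kcal/mol by the sum, 14.4 kcal/mol by the calculation: 0.6 kcal/mol apart, outside the margin.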